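`C[C:4]#[N+:2][C-:9](c1ccco1)[CH:1]=[CH2:3]`

Which bonds have to be made and broken here: C4-C3, C4-N2, C1-C3, C9-C1? Read them off the reaction as drawn: `C[C:4]#[N+:2][C-:9](c1ccco1)[CH:1]=[CH2:3]>>C[C:4]1=[N:2][C:9](c2ccco2)=[CH:1][CH2:3]1`. As drawn, from left to right, this step is a 1,5-electrocyclisation of a C-vinyl nitrile ylide.

Look at the reactant with me. What do you have? An open chain with formal charges on two neighbouring atoms: N2 carries the positive charge and C9 the negative charge. N2 has two neighbours. One is C4, joined to it by a triple bond, and C4 also bears a methyl group. The other is C9, which has three neighbours of its own: N2, C1, and a furan ring joined through the ring carbon next to its oxygen. C1 bears one hydrogen and is doubly bonded to C3, the methylene end of the vinyl group.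

Now count the changes. How many bonds form? One: C4-C3, which joins the carbon bearing the methyl group to the methylene end. And what breaks outright? Nothing. The remaining changes are changes of bond order. C1-C3 drops to a single bond. C9-C1 rises to a double bond. C4-N2 drops from a triple bond to a double bond.

What is new in the product, `C[C:4]1=[N:2][C:9](c2ccco2)=[CH:1][CH2:3]1`? A five-membered ring made of C4, N2, C9, C1 and C3, with no formal charge left on it. C3 now has C4 as a neighbour, and it still bears its two hydrogens. C4 keeps its methyl group, and C9 keeps its furan ring.

Geometries from B3LYP-D3(BJ)/def2-SVP; on them electronic energies in the gas phase, barriers from the reactant at its lowest located minimum. This step's barrier is 11.6 kcal/mol at B3LYP-D3(BJ)/def2-SVP and 10.7 kcal/mol at B3LYP-D3(BJ)/def2-TZVP: it moves by -0.9 kcal/mol. In its class, 65 steps computed alike, the same change comes to -0.7 kcal/mol in the median and to between -1.2 kcal/mol and -0.5 kcal/mol in eight of ten: this step lies inside that span. The barrier at B3LYP-D3(BJ)/def2-SVP with the class's median added came within 0.5 kcal/mol of the barrier at B3LYP-D3(BJ)/def2-TZVP in eight of ten or more of these steps: allow for as much on a next step of the class. On this step itself 11.6 kcal/mol with the median added gives 10.9 kcal/mol, 0.2 kcal/mol from the 10.7 kcal/mol at B3LYP-D3(BJ)/def2-TZVP: within that allowance; taken as it is, the barrier at B3LYP-D3(BJ)/def2-SVP misses that at B3LYP-D3(BJ)/def2-TZVP by 0.9 kcal/mol; this step is itself among the 65 steps counted.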